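I start with what is drawn. One partner is `[H]/[N:8]=[CH:3]/[C:5](C)=[CH:4]/N`. It is a chain of four reacting atoms: N8, C3, C5, C4. N8 carries one hydrogen and is double-bonded to C3. C5 carries a methyl group. C4 carries an amino group and is double-bonded to C5. The other partner is methane, `[CH4:1]`, with nothing on C1 but hydrogens. The product is `C/[C:5]([CH:4](N)[CH3:1])=[CH:3]/[NH2:8]`.

Now the bonds. C1-C4 forms. N8-H1 forms. C1-H1 breaks. C3-N8 drops to a single bond. C3-C5 rises to a double bond. C5-C4 drops to a single bond. I count the reacting atoms: C1, H1, N8, C3, C5, C4. They form a ring of six atoms at the transition state.

What would one expect from this alone? The forecaster reasoned that methane is the deciding partner. It thought the bond from C1 to H1 to be very strong and nonpolar, with no neighbouring group that could steady C1. The forecaster concluded that cleaving it would cost a great deal before the new bonds could pay anything back, so it expected a very high barrier. The forecaster argued that C1-H1 should stretch before N8-H1 is meaningfully made, and that C1-C4 would come later still. It therefore expected a late transition state. The forecaster pictured a path in two stages through one transition state, with hydrogen transfer expected in the opening stage and closure of the carbon-carbon bond expected afterward.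

I fix my conventions before I walk the path. For the bond measures, the bond orders are of Wiberg's kind, in the IAO basis and the charges are IAO charges. For the energies, energies are given in electronic energy at B3LYP-D3(BJ)/def2-SVP in the gas phase, unless something else is named, and a barrier is counted from the complex of the two partners.

I go to the top of the path and look at where H1 sits between C1 and N8, and at the gap from C1 to C4. In the calculation, 41% into the stretch of the path in which the bonds change, the electronic energy at B3LYP-D3(BJ)/def2-SVP in the gas phase stands at 43.0 kcal/mol above the complex of the two partners; C1-C4 is 2.41 Å long (bond order 0.32), N8-H1 is 1.14 Å long (0.63), C1-H1 is 1.63 Å long (0.28). That point is the saddle point. The climb comes out as a 43.0 kcal/mol barrier in electronic energy above the complex of the two partners at B3LYP-D3(BJ)/def2-SVP in the gas phase. On the same geometry the second method gives a 48.0 kcal/mol barrier in electronic energy above the complex of the two partners at ωB97M-V/def2-TZVP//B3LYP-D3(BJ)/def2-SVP in the gas phase. On the height: the blind forecast of 60.0 kcal/mol for the barrier in electronic energy above the complex of the two partners at B3LYP-D3(BJ)/def2-SVP in the gas phase lies 17.0 kcal/mol over the calculated value.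

Where does this saddle point lie among the bond changes? The blind forecast that the transition state would be late does not hold: judged by how far the bond changes have come, the transition state is central.

Next question: which bond moves when? For the two bonds to H1, the forecast that C1-H1 would change before N8-H1 along the path does not hold: along the path C1-H1 and N8-H1 change together. The carbon-carbon bond is a separate matter, and here along the path C1-C4 lags behind C1-H1. As to the form of the path, the blind forecast that the path would run in two stages does not hold: the path runs in one stage.

I commit to that and move to the product end. What remains to check is the distance from C1 to C4, and whether H1 has settled on N8. Near the end, 97% into the stretch of the path in which the bonds change, the electronic energy at B3LYP-D3(BJ)/def2-SVP in the gas phase stands at 16.0 kcal/mol above the complex of the two partners; C1-C4 is 1.82 Å long (bond order 0.89), N8-H1 is 1.00 Å long (0.88), C1-H1 is 2.08 Å long (0.02).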